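`N#C[C:8]1(C#N)[CH:7]=[CH:6][CH:10]=[CH:4][CH2:9][S:1]1(=O)=O`

S1 is a sulfone sulfur with two oxygens, and it sits in a seven-membered ring between C8 and C9. C8 is quaternary: it bears both cyano groups and is bonded to S1 and C7. C9 is a methylene carbon bonded to S1 and C4. The other four ring carbons, C7, C6, C10 and C4, carry one hydrogen each. The step as drawn: `N#C[C:8]1(C#N)[CH:7]=[CH:6][CH:10]=[CH:4][CH2:9][S:1]1(=O)=O>>N#C[C:8](C#N)=[CH:7]/[CH:6]=[CH:10]\[CH:4]=[CH2:9].O=[S:1]=O`. The step drawn here, read from left to right, is a cheletropic loss of sulfur dioxide from a 2,7-dihydrothiepine 1,1-dioxide to a hexa-1,3,5-triene whose middle double bond is cis along the chain. Two bonds break, both at sulfur: C8-S1 breaks and C9-S1 breaks. S1 departs with its two oxygens as the separate molecule `O=S=O`. Along the carbon chain, C8-C7, C6-C10 and C4-C9 each rise to a double bond, and C7-C6 and C10-C4 each drop to a single bond. The open chain `[CH2:9]=[CH:4]/[CH:10]=[CH:6]\[CH:7]=[C:8](C#N)C#N` has C8 as an alkene carbon carrying both cyano groups and C9 as a terminal methylene. Barriers from the reactant at its lowest located minimum, in electronic energy, in the gas phase, on geometries optimised at B3LYP-D3(BJ)/def2-SVP. 8.9 kcal/mol at B3LYP-D3(BJ)/def2-SVP, 24.1 kcal/mol at ωB97M-V/def2-TZVP: this step's barrier moves by +15.2 kcal/mol between the two. The 109 steps of its class computed alike show +16.9 kcal/mol in the median for that change, eight of ten between +16.1 kcal/mol and +17.3 kcal/mol: this step lies under the lower end of that span. In eight of ten or more of these steps the class's median, added to the barrier at B3LYP-D3(BJ)/def2-SVP, gave the barrier at ωB97M-V/def2-TZVP to within 0.8 kcal/mol: on a next step of the class computed alike allow for that much. Left as it stands, this step's 8.9 kcal/mol at B3LYP-D3(BJ)/def2-SVP lies 15.2 kcal/mol from its barrier at ωB97M-V/def2-TZVP; the class's median added gives a sum of 25.8 kcal/mol, 1.7 kcal/mol away: outside the allowance. This step is one of the 109 steps counted.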